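The ring of atoms in which the bonds change spans the two molecules on the left of this reaction: `CO[B:6](OC)[CH2:5]/[CH:3]=[CH:9]/C.C[CH:2]=[O:4]>>CO[B:6](OC)[O:4][C@@H:2](C)[C@H:9](C)[CH:3]=[CH2:5]`. As drawn, from left to right, this step is an allylboration of an aldehyde. Six atoms make up that ring: C5, C3 and C9 of the allyl chain, B6 at its methylene end, and C2 and O4 of the carbonyl group. On the left stand two molecules. One is the dimethyl ester of crotylboronic acid, with its double bond C3-C9 drawn trans; the other is acetaldehyde. On the right stands one molecule, a borate ester whose alkoxy group is attached through O4 to B6 and ends in a vinyl group. Two bonds form: C9-C2 joins the two carbon skeletons, and B6-O4 joins the boron to the carbonyl oxygen. One bond breaks: C5-B6, which frees the methylene end C5 from boron. C3-C9 drops to a single bond, C3-C5 rises to a double bond, and O4-C2 drops to a single bond. C9 carries a methyl group, C2 carries a methyl group and a hydrogen, and B6 carries two methoxy groups. On the right, C2 and C9 are neighbouring stereocentres, each drawn with a defined configuration. A reaction energy here is the product side's energy less the reactant side's, taken between the separate, relaxed molecules of the two sides; the level is B3LYP-D3(BJ)/def2-SVP in the gas phase, for geometries and harmonic frequencies too; throughout this class two molecules become one; free energies are for ideal gases at 298.15 K, each species at 1 atm. The electronic reaction energy of this step, -43.4 kcal/mol, becomes -26.3 kcal/mol in free energy: the correction amounts to +17.1 kcal/mol. The entropy term alone comes to +13.8 kcal/mol: the product is one molecule where two moved and turned freely, and that motion is now vibration; the rest of the correction, +3.3 kcal/mol, is zero-point energy and thermal enthalpy. Over all 22,021 computed steps in which two molecules become one, whatever their class, none larger than 28 non-hydrogen atoms, +18.1 kcal/mol is the median correction, and from +16.1 kcal/mol to +19.7 kcal/mol lie four in five; without a class to go by, the estimate is the electronic reaction energy plus 18.1 kcal/mol, give or take 2.0 kcal/mol. That margin comes from the classes counted, most of them cycloadditions, and does not hold for every class: many steps that join two molecules add only about 15 kcal/mol. In this one class 98 steps are counted: median correction +16.9 kcal/mol, four fifths of them between +15.9 kcal/mol and +18.5 kcal/mol; this step lies inside that range. Knowing the class sharpens the estimate: add 16.9 kcal/mol to the electronic reaction energy of a further step to reach the one in free energy, margin 1.6 kcal/mol, that range's farthest reach from its median; both margins are on the correction between the two kinds of energy, neither on the level's own error. For this step the coarser estimate is -25.3 kcal/mol, the computed value -26.3 kcal/mol: 1.0 kcal/mol away, inside the coarser rule's margin of 2.0 kcal/mol. The class's rule yields -43.4 kcal/mol plus 16.9 kcal/mol, that is -26.5 kcal/mol, and leaves 0.2 kcal/mol to the computed -26.3 kcal/mol: inside the class's margin of 1.6 kcal/mol; here the class's rule comes nearer.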